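The reactant end of the path holds two separate molecules, `CC#[N+][S-]` and `O=Cc1cccs1`, and the step as drawn reads `C[C:7]#[N+:6][S-:8].c1csc([CH:3]=[O:9])c1>>C[C:7]1=[N:6][S:8][O:9][C@@H:3]1c1cccs1`. The step drawn here, read from left to right, is a 1,3-dipolar cycloaddition of a nitrile sulfide to a carbonyl group. This way round is computed here as a rival to the other one; whether partners of these two kinds take it in an experiment is not said here.

In the nitrile sulfide a methyl group stands on C7, C7 carries a triple bond to N6, and N6 is bonded to S8. The formal charges are drawn as plus on N6 and minus on S8. In the carbonyl partner C3 bears one hydrogen and a thiophene ring and is double-bonded to O9. At this end of the path C7 and C3 share no bond, and neither do S8 and O9.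

Two bonds must form: C7-C3 and S8-O9. As drawn, C7-N6 goes from a triple to a double bond, and C3-O9 drops to a single bond. Neither of these two breaks. The formal charges on N6 and S8 are gone in the drawn product `C[C:7]1=[N:6][S:8][O:9][C@@H:3]1c1cccs1`, which holds a new five-membered ring. Going round it one meets C7, N6, S8, O9 and C3, and the new bond from C3 leads back to C7. The methyl group stays on C7 and the thiophene ring stays on C3.

For the energies along the path, barriers are counted from the complex of the two partners; unless something else is named they are given in electronic energy, in the gas phase, at B3LYP-D3(BJ)/def2-SVP. For the changing bonds, the charges are IAO charges and the bond orders are of Wiberg's kind, in the IAO basis.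

The pairs to watch are C7 with C3 and S8 with O9: at 1% of the stretch of the path in which the bonds change the electronic energy at B3LYP-D3(BJ)/def2-SVP in the gas phase is 9.8 kcal/mol above the complex of the two partners, with C7-C3 at 2.64 Å (bond order 0.04), S8-O9 at 2.78 Å (0.05).

Where does the transition state lie? The transition state comes at 53% of the stretch of the path in which the bonds change. How far have the bond changes come at that point? Judged by how far the bond changes have come at the transition state, 43% on average (under 40% early, over 60% late), the transition state is central; the per cent of the stretch says where it lies on the way, which is another measure. How high does it stand? The calculation gives a 23.9 kcal/mol barrier in electronic energy above the complex of the two partners at B3LYP-D3(BJ)/def2-SVP in the gas phase. Beside it the calculation sets a 25.7 kcal/mol barrier in electronic energy above the complex of the two partners at ωB97M-V/def2-TZVP//B3LYP-D3(BJ)/def2-SVP in the gas phase. The path runs in one stage.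

The bonds to look at next are C7-C3 and S8-O9: at 75% of the stretch of the path in which the bonds change the electronic energy at B3LYP-D3(BJ)/def2-SVP in the gas phase is 17.2 kcal/mol above the complex of the two partners, with C7-C3 at 1.66 Å (bond order 0.81), S8-O9 at 2.21 Å (0.57). At 75% of that stretch the path is not yet at its end: the energy there lies 18.0 kcal/mol above the minimum at the product end of the path. The calculation finds for the step a -0.8 kcal/mol reaction energy in electronic energy between the minima at the two ends of the path at B3LYP-D3(BJ)/def2-SVP in the gas phase. With the geometries unchanged, a better level, ωB97M-V/def2-TZVP, gives this step a reaction energy of -14.5 kcal/mol.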